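Start with the frontier orbitals of the two molecules in this step, `CC[C:5]#[N+:9][S-:8].COC(=O)[C:1](C1CC1)=[O:4]>>CC[C:5]1=[N:9][S:8][C@@:1](C(=O)OC)(C2CC2)[O:4]1`, and name them: partner A is `CC[C:5]#[N+:9][S-:8]`, which bears C5, S8 and N9, and partner B is `COC(=O)[C:1](=[O:4])C1CC1`, which bears C1 and O4. One pair of levels is the HOMO of partner A at -5.7 eV at B3LYP-D3(BJ)/def2-SVP and the LUMO of partner A at -0.3 eV at B3LYP-D3(BJ)/def2-SVP. The other pair is the HOMO of partner B at -7.0 eV at B3LYP-D3(BJ)/def2-SVP and the LUMO of partner B at -2.1 eV at B3LYP-D3(BJ)/def2-SVP. Which pairing of a filled level with an empty one lies closer? The gap from the HOMO of partner A to the LUMO of partner B at B3LYP-D3(BJ)/def2-SVP, 3.6 eV, is smaller than the gap from the HOMO of partner B to the LUMO of partner A at B3LYP-D3(BJ)/def2-SVP, 6.8 eV.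

The step drawn here, read from left to right, is a 1,3-dipolar cycloaddition of a nitrile sulfide to a carbonyl group.

Now the drawing. Two bonds form, C5-O4 and S8-C1, and the product is a five-membered ring. O4-C1 is drawn double on the left and drops to a single bond on the right. C5-N9 is drawn triple on the left and double on the right. C1 carries a three-membered carbon ring and the ester group, and C5 carries the ethyl group. S8 bears the formal negative charge and N9 the formal positive one. Open questions for my notes: how long are the new bonds at the saddle point, how far have they come, which partner hands over electrons, and what does each partner pay to bend into shape?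

The saddle point, with a single imaginary frequency of 369i cm-1, has C5-O4 at 1.91 Å and S8-C1 at 2.58 Å at the transition state. For scale, the ring in the product has C5-O4 measuring 1.37 Å at the product end of the path and S8-C1 measuring 1.90 Å.

How far along is that in terms of bonding? Bond orders are Wiberg bond orders in the IAO basis and charges are IAO charges, at B3LYP-D3(BJ)/def2-SVP. The new bonds show C5-O4 with a bond order of 0.34 at the transition state and S8-C1 with a bond order of 0.33. The two drawn multiple bonds show C5-N9 with a bond order of 2.22 and O4-C1 with a bond order of 1.47. In terms of progress, the two forming bonds have made 34% of their change in bond order on average, and the transition state is early. The path runs in one stage.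

Next, the electrons moving between the molecules. Partner A has given up 0.18 e of charge at the transition state, and partner B has taken up 0.18 e of charge at the transition state. Where on partner A does this show? The calculation sets a charge of -0.15 e on S8 at the reactant end of the path beside a charge of 0.00 e on S8 at the transition state.

What does the bending cost? The level is ωB97M-V/def2-TZVP//B3LYP-D3(BJ)/def2-SVP in the gas phase, the energies are given in free energy (low modes after Grimme, 1 atm) and a barrier is counted from the separated molecules, unless something else is named. The electronic distortion energy of partner A at B3LYP-D3(BJ)/def2-SVP in the gas phase, 20.2 kcal/mol, is larger than that of partner B, 6.3 kcal/mol. Against that cost stands an electronic interaction energy of -30.5 kcal/mol between the two distorted partners at the transition state at B3LYP-D3(BJ)/def2-SVP in the gas phase.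

How high is the barrier, then? The calculation gives a 15.3 kcal/mol barrier at ωB97M-V/def2-TZVP//B3LYP-D3(BJ)/def2-SVP in the gas phase, in free energy (low modes after Grimme, 1 atm), above the separated molecules. Where does the step end? The balance of the two sides comes to a -21.5 kcal/mol reaction energy at ωB97M-V/def2-TZVP//B3LYP-D3(BJ)/def2-SVP in the gas phase, in free energy (low modes after Grimme, 1 atm), between the separate, relaxed molecules of the two sides.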